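The question is what happens to the barrier and the transition state of `O=[C:4]=[C:8](OC(F)(F)F)OC(F)(F)F.FC(F)(F)[C:9]#[CH:3]>>O=[C:4]1[C:8](OC(F)(F)F)(OC(F)(F)F)[C:9](C(F)(F)F)=[CH:3]1` when the two trifluoromethoxy groups give way to the two fluoro groups of `O=[C:4]=[C:8](F)F.FC(F)(F)[C:9]#[CH:3]>>O=[C:4]1[C:8](F)(F)[C:9](C(F)(F)F)=[CH:3]1`.

As drawn, the two varied groups sit directly on C8, a carbon that gains a bond when C8-C9 forms. C8 is also bonded to C4, the carbonyl carbon, and C4 is the atom that takes up the other new bond, C4-C3. The varied groups thus stand on one reacting atom and next to another. The other partner, `[CH:3]#[C:9]C(F)(F)F`, is the same in both reactions, with its trifluoromethyl group on C9 and a hydrogen on C3. Each reaction gives a four-membered ring ketone with a carbon-carbon double bond in the ring, such as `O=C1C=C(C(F)(F)F)C1(OC(F)(F)F)OC(F)(F)F`. How high is the barrier in each member? What do the two forming bonds look like at each transition state? Where does each step end?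

The level is ωB97M-V/def2-TZVP//B3LYP-D3(BJ)/def2-SVP in the gas phase, the energies are given in electronic energy and a barrier is counted from the separated molecules, unless something else is named. In the calculation, going from the fluoro member to the trifluoromethoxy member raises the barrier in electronic energy above the separated molecules at ωB97M-V/def2-TZVP//B3LYP-D3(BJ)/def2-SVP in the gas phase by 8.1 kcal/mol, from 13.8 kcal/mol to 21.9 kcal/mol.

What differs at the two transition states? The bond orders are of Wiberg's kind, in the IAO basis, at B3LYP-D3(BJ)/def2-SVP. The varied groups stand on C8, and the bond to take up next is C8-C9, the one formed at that carbon. Between the optimised structures, C8-C9 at the transition state of the fluoro member, 2.76 Å, is longer than that bond at the transition state of the trifluoromethoxy member, 2.72 Å. The carbonyl carbon beside the varied groups comes next, with its new bond to C3. C4-C3 at the transition state of the fluoro member, 1.96 Å, is longer than that bond at the transition state of the trifluoromethoxy member, 1.76 Å.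

Each member also sets its own two forming bonds against each other. In the fluoro member, C4-C3 at the transition state of the fluoro member, 1.96 Å, is shorter than C8-C9, 2.76 Å. In the trifluoromethoxy member, C8-C9 at the transition state of the trifluoromethoxy member, 2.72 Å, is longer than C4-C3, 1.76 Å. Which of the two forming bonds has come further in each member? C4-C3 is further along than C8-C9 at the transition state of the fluoro member, and C4-C3 is further along than C8-C9 at the transition state of the trifluoromethoxy member. How evenly do the two bonds change? The synchronicity at the transition state of the fluoro member, 0.48, and that at the transition state of the trifluoromethoxy member, 0.47, are about the same. Where on the path does each transition state stand? The transition state is early in both members.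

Where does each step end, once the ring has closed? For the two ring ketones, the reaction energy in electronic energy between the separate, relaxed molecules of the two sides at ωB97M-V/def2-TZVP//B3LYP-D3(BJ)/def2-SVP in the gas phase for the fluoro member, -73.0 kcal/mol, is lower than that for the trifluoromethoxy member, -58.5 kcal/mol.

Back at the transition state, the two forming bonds of each member can be read as one mean share. The mean share of their change in bond order that the two forming bonds have made at the transition state of the trifluoromethoxy member, 34%, is larger than that at the transition state of the fluoro member, 23%. Does this mean share go along with the barrier here?

In this pair the lower barrier in electronic energy above the separated molecules at ωB97M-V/def2-TZVP//B3LYP-D3(BJ)/def2-SVP in the gas phase goes with the smaller mean share of their change in bond order that the two forming bonds have made at the transition state.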